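Let us start with what is drawn on the board: `Br[C:4]([CH:6]=[CH2:5])=[CH2:3].CCOC[CH:2]=[O:1]>>CCOC[C@@H:2]1[CH2:5][CH:6]=[C:4](Br)[CH2:3][O:1]1`. On one side stands the diene `[CH2:5]=[CH:6][C:4](=[CH2:3])Br`, with bromine on C4, the atom between C3 and C6. On the other stands the aldehyde `CCOC[CH:2]=[O:1]`, whose carbon C2 carries a methylene group, and that methylene carries the ethoxy oxygen. Reading the drawing, we see two bonds form: C5-C2 forms and C3-O1 forms, and a ring of six atoms closes. C2-O1, C4-C3 and C5-C6 each drop to a single bond, while C6-C4 rises to a double bond.

Now the one change. In the second member the aldehyde is `COC(=O)OC[CH:2]=[O:1]`, with the methoxycarbonyloxy group in place of the ethoxy group. The diene stays as it was. The change sits on the methylene next to C2, on an atom that neither gains nor loses a bond.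

What can a group out there do? Here we bring in a forecast made from the structures alone. The forecaster reasoned that the influence would be inductive, with no conjugation to the reacting carbonyl. It reasoned that a carbonate oxygen would withdraw electrons more strongly than an ether oxygen. The forecaster argued that its lone pairs would be tied up in the neighbouring carbonyl. The aldehyde carbonyl of the methoxycarbonyloxy member should then be the poorer in electrons, with an empty orbital that would lie lower in energy. The forecaster expected the methoxycarbonyloxy member to have the lower barrier, by a gap that a remote inductive effect could supply.

What follows is electronic energy at ωB97M-V/def2-TZVP on geometries from B3LYP-D3(BJ)/def2-SVP in the gas phase, with each barrier counted from the separated molecules, wherever nothing else is named. The members are compared by their exo transition states, and the endo ones are left out. The blind forecast that the methoxycarbonyloxy member would have the lower barrier holds: the barrier in electronic energy above the separated molecules at ωB97M-V/def2-TZVP//B3LYP-D3(BJ)/def2-SVP in the gas phase for the methoxycarbonyloxy member, 26.0 kcal/mol, is lower than that for the ethoxy member, 28.0 kcal/mol. As for the size of the gap, the blind forecast of 1.5 kcal/mol for the gap by which the methoxycarbonyloxy member would lie below the other, both barriers taken in electronic energy above the separated molecules at ωB97M-V/def2-TZVP//B3LYP-D3(BJ)/def2-SVP in the gas phase, came out 0.5 kcal/mol too small, which counts as a hit. Side by side, the barrier in electronic energy above the separated molecules at ωB97M-V/def2-TZVP//B3LYP-D3(BJ)/def2-SVP in the gas phase of the ethoxy member lies 2.0 kcal/mol above that of the methoxycarbonyloxy member.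

Now we look at the transition state of each member. Our yardstick for the bonds comes next: the bond orders are of Wiberg's kind, in the IAO basis, at B3LYP-D3(BJ)/def2-SVP. We ask about C5-C2, the bond at the carbon next to the changed chain, and then about C3-O1, the bond at the aldehyde oxygen. How far has each come? The two members are about the same in the mean share of their change in bond order that the two forming bonds have made, the share of its change in bond order that C5-C2 has made, the share of its change in bond order that C3-O1 has made and the synchronicity, all at the transition state. And where on the path do we stand at that point? The transition state is central in both members.

The ethoxy member ends as `CCOC[C@@H]1CC=C(Br)CO1` and the methoxycarbonyloxy member as `COC(=O)OC[C@H]1CC=C(Br)CO1`. For these two ends of the step, the reaction energy in electronic energy between the separate, relaxed molecules of the two sides at ωB97M-V/def2-TZVP//B3LYP-D3(BJ)/def2-SVP in the gas phase for the methoxycarbonyloxy member, -29.4 kcal/mol, and that for the ethoxy member, -29.3 kcal/mol, are about the same. For the last entry on the board, the barrier in electronic energy above the separated molecules at B3LYP-D3(BJ)/def2-SVP in the gas phase for the methoxycarbonyloxy member, 19.0 kcal/mol, is lower than that for the ethoxy member, 21.7 kcal/mol.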